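Look at what is drawn: `O=C(C(F)(F)F)[C:2]1=[CH:4][C:9](=O)[C@@H:6]1F>>O=C(C(F)(F)F)/[C:2]([CH:4]=[C:9]=O)=[CH:6]/F`. On the left, the four ring carbons are C2, C4, C9 and C6. C9 is the ring ketone carbon, and C6, bonded to it, carries a fluorine and a hydrogen. C2, the other neighbour of C6, carries the trifluoroacetyl group. C4 sits between C2 and C9 and carries a hydrogen, and the ring double bond joins it to C2.

Going to the right-hand side, C9-C6 breaks and the ring is gone. C2-C6 rises to a double bond, C9-C4 rises to a double bond, and C4-C2 drops to a single bond. The fluorine stays on C6 and the trifluoroacetyl group stays on C2.

As drawn, from left to right, this step is an electrocyclic ring opening of a cyclobutenone to a vinylketene.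

As somebody who wants to make or keep such a compound, I have two plain questions. How high is the barrier to this opening? What is the energy difference between the two sides? A third question comes with any computed barrier: what does each other level of theory give on the same structures?

The saddle point and the minima on both sides were optimised at B3LYP-D3(BJ)/def2-SVP in gas phase, and each other level here is a single point on those geometries. Barriers are counted from the reactant at its lowest located minimum; unless something else is named they are given in electronic energy, in the gas phase, at B3LYP-D3(BJ)/def2-SVP.

For the opening itself, the calculation has a barrier in electronic energy above the reactant at its lowest located minimum at B3LYP-D3(BJ)/def2-SVP in the gas phase that comes to 31.5 kcal/mol. Beside it stands a reaction energy in electronic energy between the separate, relaxed molecules of the two sides at B3LYP-D3(BJ)/def2-SVP in the gas phase that comes to -15.6 kcal/mol.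

The next name on my list is B3LYP/def2-SVP. This single point returns a barrier in electronic energy above the reactant at its lowest located minimum at B3LYP/def2-SVP//B3LYP-D3(BJ)/def2-SVP in the gas phase that comes to 32.1 kcal/mol. For the two sides it has a reaction energy in electronic energy between the separate, relaxed molecules of the two sides at B3LYP/def2-SVP//B3LYP-D3(BJ)/def2-SVP in the gas phase that comes to -14.8 kcal/mol. In electronic energy in the gas phase, the change from B3LYP-D3(BJ)/def2-SVP to B3LYP/def2-SVP//B3LYP-D3(BJ)/def2-SVP moves the barrier, counted from the reactant at its lowest located minimum, by 0.5 kcal/mol, which counts as about the same.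

Now the basis set changes, with B3LYP-D3(BJ)/def2-TZVP as the single point. Here the opening comes out with a barrier in electronic energy above the reactant at its lowest located minimum at B3LYP-D3(BJ)/def2-TZVP//B3LYP-D3(BJ)/def2-SVP in the gas phase that comes to 31.0 kcal/mol. The two sides are separated by a reaction energy in electronic energy between the separate, relaxed molecules of the two sides at B3LYP-D3(BJ)/def2-TZVP//B3LYP-D3(BJ)/def2-SVP in the gas phase that comes to -15.6 kcal/mol. In electronic energy in the gas phase, the change from B3LYP-D3(BJ)/def2-SVP to B3LYP-D3(BJ)/def2-TZVP//B3LYP-D3(BJ)/def2-SVP moves the barrier, counted from the reactant at its lowest located minimum, by 0.5 kcal/mol, which counts as about the same.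

Two other functionals remain, each used with the basis set of the geometry's own level. Take PBE0-D3(BJ)/def2-SVP to begin with. The computed opening then shows a barrier in electronic energy above the reactant at its lowest located minimum at PBE0-D3(BJ)/def2-SVP//B3LYP-D3(BJ)/def2-SVP in the gas phase that comes to 34.2 kcal/mol. Its partner number for the two sides is a reaction energy in electronic energy between the separate, relaxed molecules of the two sides at PBE0-D3(BJ)/def2-SVP//B3LYP-D3(BJ)/def2-SVP in the gas phase that comes to -11.7 kcal/mol. In electronic energy in the gas phase, the change from B3LYP-D3(BJ)/def2-SVP to PBE0-D3(BJ)/def2-SVP//B3LYP-D3(BJ)/def2-SVP raises the barrier, counted from the reactant at its lowest located minimum, by 2.7 kcal/mol.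

The remaining name is ωB97X-D/def2-SVP. On the same geometries the opening has a barrier in electronic energy above the reactant at its lowest located minimum at ωB97X-D/def2-SVP//B3LYP-D3(BJ)/def2-SVP in the gas phase that comes to 36.7 kcal/mol. The two sides stand at a reaction energy in electronic energy between the separate, relaxed molecules of the two sides at ωB97X-D/def2-SVP//B3LYP-D3(BJ)/def2-SVP in the gas phase that comes to -10.2 kcal/mol. In electronic energy in the gas phase, the change from B3LYP-D3(BJ)/def2-SVP to ωB97X-D/def2-SVP//B3LYP-D3(BJ)/def2-SVP raises the barrier, counted from the reactant at its lowest located minimum, by 5.1 kcal/mol.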